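The bonds that have to break in `COC(=O)[C:4]1=[C:9](CC#N)[CH2:7][C:3](=O)[O:2][CH2:5]1>>COC(=O)[C:4]([C:9](CC#N)=[CH2:7])=[CH2:5].O=[C:3]=[O:2]` are C7-C3 and C5-O2.

The step drawn here, read from left to right, is a retro-hetero-Diels-Alder loss of carbon dioxide from a 3,6-dihydro-2-pyranone to a diene.

What is the starting molecule? It is a six-membered lactone whose ring holds C4, C9, C7, C3, O2 and C5, with a double bond between C4 and C9. C3 is the carbonyl carbon of the lactone, and O2 is its ring oxygen.

What sits at the reacting atoms? C4 carries a methyl ester group and C9 carries a cyanomethyl group, while C7 and C5 are the two methylene carbons of the ring.

What becomes of the carbon dioxide fragment? C3 leaves the ring with O2 and its carbonyl oxygen, and O2-C3 rises to a double bond.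

What becomes of the other four ring atoms? They open into a chain running from C7 through C9 and C4 to C5. C7-C9 and C4-C5 each rise to a double bond, and C9-C4 drops to a single bond. The methylene carbons C7 and C5 become the two ends of the diene.

The zero of every barrier is the reactant at its lowest located minimum; nothing was optimised in a solvent model: the gas-phase geometries are kept, and the energy in such a model is computed on them as they are; the level is B3LYP-D3(BJ)/def2-SVP throughout, and the kind of energy is electronic. In the gas phase this step's barrier is 42.2 kcal/mol; in a conductor-like polarizable continuum model of acetonitrile it is 41.0 kcal/mol, a shift of -1.2 kcal/mol with the change of medium. Across the 493 steps counted in this class, this change of medium moves the barrier by -2.4 kcal/mol in the median; -4.2 kcal/mol to -0.8 kcal/mol covers eight of ten steps; this step, itself counted, lies within that span. With a further step of the class in view, the class's rule gives that step's barrier in the conductor-like model of acetonitrile as the one in the gas phase less 2.4 kcal/mol; the margin that goes with the estimate is 1.8 kcal/mol, the span's greatest distance from the median; what the margin covers is the shift's spread among the counted steps, not a model's error; with 1.8 kcal/mol of margin on 2.4 kcal/mol, eight cases of ten share the sign of the shift, while its size runs from -4.2 kcal/mol to -0.8 kcal/mol. Worked through for this step, 42.2 kcal/mol less 2.4 kcal/mol equals 39.8 kcal/mol; computed in the conductor-like model of acetonitrile, the barrier is 41.0 kcal/mol, and that leaves 1.2 kcal/mol, inside the margin; with nothing taken off the gap would be the same, 1.2 kcal/mol.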